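Start with what you can read straight off the drawing. In `COC(=O)[N:7]=[N+:2]=[N-:6]` the substituted nitrogen N7 carries the ester group, N2 sits in the middle and N6 is the bare terminal nitrogen. In `CC(=O)N[C:9](C)=[CH2:3]` the double bond joins C9 and C3: C9 carries a methyl group and the acetamido nitrogen, and C3 is a bare methylene end.

Which bonds have to change? N7 and N6 are the two ends of the azide that take up new bonds, and C9 and C3 are the two ends of the alkene. There are two ways to pair them. One goes by the name substituted carbon at substituted nitrogen: `COC(=O)[N:7]=[N+:2]=[N-:6].CC(=O)N[C:9](C)=[CH2:3]>>COC(=O)[N:7]1[N:2]=[N:6][CH2:3][C@@:9]1(C)NC(C)=O`. Here N7-C9 and N6-C3 form. The other goes by the name substituted carbon at terminal nitrogen: `COC(=O)[N:7]=[N+:2]=[N-:6].CC(=O)N[C:9](C)=[CH2:3]>>COC(=O)[N:7]1[N:2]=[N:6][C@@:9](C)(NC(C)=O)[CH2:3]1`. Here N7-C3 and N6-C9 form. Either way a ring of five atoms closes, and the carbon-carbon double bond drops to a single bond, as does the N7-N2 double bond.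

What would you expect from the structures alone? The forecaster reasoned that the ester group on N7 would pull density out of the azide. It reasoned that the acetamido nitrogen on C9 would push density into the alkene. The forecaster thought that the filled orbital of the alkene would meet the empty orbital of the azide. That empty orbital was thought to sit mainly on N6, and the filled one was thought to sit mainly on C3. The forecaster reasoned that N6 should pair with C3 and that N7 should then go to C9. The forecaster argued that positive charge building at C9 would be eased by the lone pair of the neighbouring amide nitrogen. The forecaster expected that in the rival path the charge would have to build at C3, where nothing would ease it. The forecaster judged that the closeness of the groups on C9 to the ester group on N7 would only trim the gap. The forecaster expected that the substituted carbon at substituted nitrogen path would have the lower barrier, and it also guessed how wide the gap would be.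

Energies are given in electronic energy at ωB97M-V/def2-TZVP//B3LYP-D3(BJ)/def2-SVP in the gas phase and a barrier is counted from the complex of the two partners, unless something else is named. On the two barriers, the blind forecast that the substituted carbon at substituted nitrogen path would have the lower barrier holds: the barrier in electronic energy above the complex of the two partners at ωB97M-V/def2-TZVP//B3LYP-D3(BJ)/def2-SVP in the gas phase on the substituted carbon at terminal nitrogen path, 30.7 kcal/mol, is higher than that on the substituted carbon at substituted nitrogen path, 26.0 kcal/mol. The blind forecast of 5.0 kcal/mol for the gap by which the substituted carbon at substituted nitrogen path would lie below the other, both barriers taken in electronic energy above the complex of the two partners at ωB97M-V/def2-TZVP//B3LYP-D3(BJ)/def2-SVP in the gas phase, came out 0.3 kcal/mol too large, which counts as a hit.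

Now walk up to the saddle points. At each of them the reacting atoms form a ring of five atoms. How far has each new bond come? By bond order is meant the Wiberg bond order in the IAO basis, at B3LYP-D3(BJ)/def2-SVP. On the substituted carbon at substituted nitrogen path you meet lengths of 2.30 Å for N7-C9 and 2.09 Å for N6-C3 at the transition state of the substituted carbon at substituted nitrogen path. At the transition state of the substituted carbon at substituted nitrogen path, N6-C3 is further along than N7-C9. On average the two forming bonds stand at 32% of their change in bond order at the transition state of the substituted carbon at substituted nitrogen path, and you can read off a synchronicity of 0.72 at the transition state of the substituted carbon at substituted nitrogen path.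

Cross over to the rival path, where the optimised structure has lengths of 2.09 Å for N7-C3 and 2.22 Å for N6-C9 at the transition state of the substituted carbon at terminal nitrogen path. N7-C3 and N6-C9 are about equally far along at the transition state of the substituted carbon at terminal nitrogen path. On average the two forming bonds stand at 35% of their change in bond order at the transition state of the substituted carbon at terminal nitrogen path, and beside that stands a synchronicity of 0.94 at the transition state of the substituted carbon at terminal nitrogen path.

Where do the two paths stand against each other? The barrier in electronic energy above the complex of the two partners at ωB97M-V/def2-TZVP//B3LYP-D3(BJ)/def2-SVP in the gas phase of the substituted carbon at substituted nitrogen path lies 4.7 kcal/mol below that of the substituted carbon at terminal nitrogen path. The verdict between the two: the substituted carbon at substituted nitrogen path is favoured over the substituted carbon at terminal nitrogen path, of the paths computed.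

What sets the two saddle points apart? Take the progress of the new bonds: the mean share of their change in bond order that the two forming bonds have made at the transition state of the substituted carbon at terminal nitrogen path, 35%, and that at the transition state of the substituted carbon at substituted nitrogen path, 32%, are about the same. Take their balance next: the synchronicity at the transition state of the substituted carbon at terminal nitrogen path, 0.94, is larger than that at the transition state of the substituted carbon at substituted nitrogen path, 0.72. As for the position along the path, the transition state is early in both paths.

And the products at the end of each path? The reaction energy in electronic energy between the minima at the two ends of the path at ωB97M-V/def2-TZVP//B3LYP-D3(BJ)/def2-SVP in the gas phase on the substituted carbon at substituted nitrogen path, -24.1 kcal/mol, is lower than that on the substituted carbon at terminal nitrogen path, -21.7 kcal/mol.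

You can set two further numbers beside these. Here the calculation has a barrier on the substituted carbon at substituted nitrogen path of 21.6 kcal/mol in electronic energy above the complex of the two partners at B3LYP-D3(BJ)/def2-SVP in the gas phase. Beside it stands a barrier on the substituted carbon at terminal nitrogen path of 26.6 kcal/mol in electronic energy above the complex of the two partners at B3LYP-D3(BJ)/def2-SVP in the gas phase.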